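Start with what the drawing alone guarantees: `C/[CH:1]=[CH:6]/[CH:5]=[CH2:3].FC[CH:4]=[O:2]>>C[C@H:1]1[CH:6]=[CH:5][CH2:3][C@@H:4](CF)[O:2]1`. A methyl group sits on C1, at one end of the diene, and C6 stands next to it. C3, the other end, is a methylene end, with C5 as its neighbour. In the second molecule C4 carries a fluoromethyl group and is doubly bonded to O2. The step drawn here, read from left to right, is a hetero-Diels-Alder reaction of a diene with a heterodienophile. Two bonds must form, C3-C4 and C1-O2, and a ring of six atoms closes that holds O2. C5-C6 rises to a double bond; C3-C5 drops to a single bond, as do C6-C1 and C4-O2. At the transition state the reacting atoms form a ring of six atoms, and its shape is endo.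

How high is the barrier of this step? Is there one number for that height at all, or does it move with the kind of energy, the level and the medium? A sceptic first asks what any such number is counted in, and from where. The setting, unless another is named: electronic energy, ωB97M-V/def2-TZVP//B3LYP-D3(BJ)/def2-SVP, the gas phase, with a barrier measured from the separated molecules. On that footing the calculation finds a barrier that comes to 19.0 kcal/mol above the separated molecules, in electronic energy at ωB97M-V/def2-TZVP//B3LYP-D3(BJ)/def2-SVP in the gas phase.

Is bare electronic energy enough? Zero-point energy is the vibrational energy that molecules retain in their ground state, even at absolute zero. With that term included, the step shows a barrier that comes to 21.6 kcal/mol above the separated molecules, in electronic energy with zero-point energy at ωB97M-V/def2-TZVP//B3LYP-D3(BJ)/def2-SVP in the gas phase. Enthalpy is the next thing to ask about, and for it the saddle point stands at a barrier that comes to 20.4 kcal/mol above the separated molecules, in enthalpy at ωB97M-V/def2-TZVP//B3LYP-D3(BJ)/def2-SVP in the gas phase. Then comes free energy, where the modes have to be treated somehow: the harmonic treatment yields a barrier that comes to 34.8 kcal/mol above the separated molecules, in free energy (harmonic, 1 atm) at ωB97M-V/def2-TZVP//B3LYP-D3(BJ)/def2-SVP in the gas phase. Handling the low modes differently, the same saddle point has a barrier that comes to 35.1 kcal/mol above the separated molecules, in free energy (low modes after Grimme, 1 atm) at ωB97M-V/def2-TZVP//B3LYP-D3(BJ)/def2-SVP in the gas phase. The standard state is one further choice to check. The harmonic treatment now brings a barrier that comes to 32.9 kcal/mol above the separated molecules, in free energy (harmonic, 1 M) at ωB97M-V/def2-TZVP//B3LYP-D3(BJ)/def2-SVP in the gas phase. Its counterpart with the low modes treated separately is a barrier that comes to 33.2 kcal/mol above the separated molecules, in free energy (low modes after Grimme, 1 M) at ωB97M-V/def2-TZVP//B3LYP-D3(BJ)/def2-SVP in the gas phase.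

Does the figure depend on the method, with the structures held still? On the geometries optimised at B3LYP-D3(BJ)/def2-SVP, the saddle point's and those of the minima on both sides, the barrier in electronic energy above the separated molecules in the gas phase comes to 13.4 kcal/mol at B3LYP-D3(BJ)/def2-SVP, 17.3 kcal/mol at M06-2X/6-311+G(d,p), 11.4 kcal/mol at PBE0-D3(BJ)/def2-SVP, 20.6 kcal/mol at ωB97X-D/def2-TZVP and 19.0 kcal/mol at ωB97M-V/def2-TZVP. Each can be set against the geometry's own level. In the case of the first alternative, going from B3LYP-D3(BJ)/def2-SVP to M06-2X/6-311+G(d,p)//B3LYP-D3(BJ)/def2-SVP, in electronic energy in the gas phase, raises the barrier, counted from the separated molecules, by 3.9 kcal/mol. Then there is the next comparison, where going from B3LYP-D3(BJ)/def2-SVP to PBE0-D3(BJ)/def2-SVP//B3LYP-D3(BJ)/def2-SVP, in electronic energy in the gas phase, lowers the barrier, counted from the separated molecules, by 2.0 kcal/mol. The remaining one reads differently again: going from B3LYP-D3(BJ)/def2-SVP to ωB97X-D/def2-TZVP//B3LYP-D3(BJ)/def2-SVP, in electronic energy in the gas phase, raises the barrier, counted from the separated molecules, by 7.2 kcal/mol.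

What happens once a continuum surrounds the molecules? With the first medium, the barrier, counted from the separated molecules, rises by 1.5 kcal/mol on the way from the gas phase into a conductor-like polarizable continuum model of acetonitrile, at B3LYP-D3(BJ)/def2-SVP, in electronic energy. A second model of that medium gives its own answer: the barrier, counted from the separated molecules, rises by 1.5 kcal/mol on the way from the gas phase into the SMD (solvation model based on density) continuum model of acetonitrile, at B3LYP-D3(BJ)/def2-SVP, in electronic energy. Turning to the other medium, the barrier, counted from the separated molecules, moves by 0.8 kcal/mol on the way from the gas phase into a conductor-like polarizable continuum model of toluene, at B3LYP-D3(BJ)/def2-SVP, in electronic energy: the two values count as about the same. Its second model completes the check: the barrier, counted from the separated molecules, moves by 0.9 kcal/mol on the way from the gas phase into the SMD (solvation model based on density) continuum model of toluene, at B3LYP-D3(BJ)/def2-SVP, in electronic energy: the two values count as about the same.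

Where does the step lead? The step shows a reaction energy that comes to -24.6 kcal/mol between the minima at the two ends of the path, in electronic energy at B3LYP-D3(BJ)/def2-SVP in the gas phase. It also has a reaction energy that comes to -26.1 kcal/mol between the minima at the two ends of the path, in electronic energy at ωB97M-V/def2-TZVP//B3LYP-D3(BJ)/def2-SVP in the gas phase.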